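What could the forecaster see, and what not? It saw the drawn structures, the list of bonds that change, and the question; it saw no energy and no optimised geometry. The reactant is `C[CH2:5][C:7](=O)CCN(O)[NH2:8]`. In it a ketone carbon, C7, carries an ethyl group through C5, and a chain of two methylene groups leads from C7 to a nitrogen that bears a hydroxyl group and the terminal nitrogen N8. The products are `O=[C:7]1CCN(O)[NH:8]1`, a ring of five atoms, and ethane, `C[CH3:5]`. Two bonds form, C7-N8 and C5-H8, and two bonds break, N8-H8 and C5-C7. The reacting atoms C7, N8, H8 and C5 make a ring of four atoms.

The forecaster reasoned that an exchange around so tight a ring would be costly. It reasoned that the hydrogen would have to cross from nitrogen to carbon along a bent path while a strong carbon-carbon bond is cleaved. The forecaster thought that the ketone carbon would be only a moderate partner for a neutral nitrogen. It expected some relief from the hydroxyl-bearing neighbour of N8 and from the five-membered ring that closes, but it expected the carbon-carbon cleavage to set the cost. For the geometry, the forecaster argued that N8 should already be close to C7, since it would have to push electron density into the breaking carbon-carbon bond. It expected the bond from N8 to H8 to be clearly stretched. The forecaster judged that the carbon-carbon cleavage would trail the approach of the nitrogen, so it expected a central saddle point.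

What has to be known first? Whether there is one saddle point that joins these two ends: the path runs in one stage, and the saddle point has a single imaginary frequency of 1649i cm-1. Which atoms move in that mode? C5-H8 makes up 61% of the stretching of the four forming and breaking bonds in the imaginary mode, and N8-H8 makes up 38% of the stretching of the four forming and breaking bonds in the imaginary mode.

How close has the nitrogen come to the ketone carbon? The optimised structure has a C7-N8 distance of 1.63 Å at the transition state, against a C7-N8 distance of 1.37 Å at the product end of the path. On this distance, the blind forecast of 1.85 Å for C7-N8 at the transition state was 0.22 Å too long.

How far has the hydrogen left its nitrogen? The bond starts from an N8-H8 distance of 1.02 Å at the reactant end of the path, and the saddle point shows an N8-H8 distance of 1.23 Å at the transition state. The forecast of 1.30 Å for N8-H8 was 0.07 Å too long, which counts as a hit. The other two reacting bonds stand at a C5-H8 distance of 1.50 Å and a C5-C7 distance of 2.13 Å.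

Lengths alone do not tell how much bonding is left, and that needs a definition: bond orders are Wiberg bond orders in the IAO basis and charges are IAO charges, at B3LYP-D3(BJ)/def2-SVP. For the two bonds at C7, C7-N8 has covered 60% of the way to its product bond order at the transition state, and C5-C7 has covered 62% of the way to its product bond order. For the two bonds to the hydrogen, N8-H8 has covered 46% of the way to its product bond order, and C5-H8 has covered 31% of the way to its product bond order. Over all of them, the four forming and breaking bonds have made 50% of their change in bond order on average. As to where the saddle point lies along the path, the blind forecast that the transition state would be central holds: the transition state is central.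

Where does the charge go meanwhile? On the departing carbon the calculation finds -0.28 e on C5 at the reactant end of the path and -0.48 e on C5 at the transition state. The nitrogen carries -0.44 e on N8 at the reactant end of the path and -0.29 e on N8 at the transition state.

The energies remain, and they need a convention: the level is ωB97M-V/def2-TZVP//B3LYP-D3(BJ)/def2-SVP in the gas phase and the energies are given in electronic energy, unless something else is named; a barrier is counted from the minimum at the reactant end of the path. Between the two ends of the path there is a reaction energy in electronic energy between the minima at the two ends of the path at ωB97M-V/def2-TZVP//B3LYP-D3(BJ)/def2-SVP in the gas phase that comes to -1.5 kcal/mol. How much does the height of the climb depend on the functional? The geometry level itself gives a 77.8 kcal/mol barrier in electronic energy above the minimum at the reactant end of the path at B3LYP-D3(BJ)/def2-SVP in the gas phase. A second functional yields an 81.6 kcal/mol barrier in electronic energy above the minimum at the reactant end of the path at M06-2X/def2-TZVP//B3LYP-D3(BJ)/def2-SVP in the gas phase. The reference value is an 81.1 kcal/mol barrier in electronic energy above the minimum at the reactant end of the path at ωB97M-V/def2-TZVP//B3LYP-D3(BJ)/def2-SVP in the gas phase. The blind forecast of 60.0 kcal/mol for the barrier in electronic energy above the minimum at the reactant end of the path at ωB97M-V/def2-TZVP//B3LYP-D3(BJ)/def2-SVP in the gas phase was 21.1 kcal/mol too low.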